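A: Both sides of this step carry one drawing: `c1c(OCc2[c:5]([c:2]([cH:1]cc2)-[c:7]2[c:10]([CH3:3])no[c:9]2[CH3:8])[F:4])ccc(c1F)CCC(O)=O`. The origin of both energies and geometries is OrbMol v2 (a neural network potential).

B: The propanoic acid chain stays on its benzene ring, the ether link stays between the rings, and the fluorine on that outer ring stays in its place. No bond forms or breaks: this is a rotation around the bond that joins two aromatic rings, through the flat form.

A: The axis is C7-C2. It joins the isoxazole ring at C7 to the benzene ring that carries the methylene end of the ether link at a remote position. In the isoxazole ring, C9 stands beside the ring oxygen and C10 beside the ring nitrogen. Next to the axis, C9 bears a methyl group, C10 bears a methyl group, C1 bears a hydrogen and C5 bears a fluorine.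

B: The drawing leaves the passage open. When the ring planes come together, which atoms share an edge?

A: In the flat form C10 lines up with C1, and C9 with C5.

B: How far does the isoxazole ring turn on its way through?

A: The twist about C7-C2 passes from about 50° through 0° at the saddle to about 50°. At the saddle point the dihedral angle C10-C7-C2-C5 comes to 180°.

B: Which atoms meet on each edge, among the methyl hydrogens H3 and H8 and their partners H1 and F4?

A: On the edge where C10 faces C1, the closest contact at the saddle point is H3···H1 at 2.07 Å. Where C9 passes C5, the nearest approach is H8···F4 at 2.37 Å.

B: Does the frame around the axis give way during the passage, at the angle or in the bond itself?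

A: The angle C10-C7-C2 reads 126° at the saddle, against 128° at the start and 128° at the end. At the transition state C7-C2 comes to 1.48 Å; it is 1.47 Å at the start and 1.47 Å at the end.

B: Now the energy. What does the passage cost?

A: The zero is the starting form, with gas-phase electronic energy. The path contains a climb of 6.6 kcal/mol to the saddle point. A single initial conformer lies behind the barrier.

B: What stands behind these energies?

A: The potential imitates ωB97M-V with def2-TZVPD.

B: Where does the path finish, once the isoxazole ring has gone through?

A: The end lies at 0.1 kcal/mol against the start, which counts as level.

B: Is there a second way through, with the isoxazole ring presenting its other edge to C1?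

A: The passage with C10 facing C5 was not computed.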